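`C/[N:6]=[N+:9](\C)[N-:7]C(=O)C(F)(F)F.C[C:8]#[CH:4]>>C[N:6]1[N:9](C)[N:7](C(=O)C(F)(F)F)[CH:4]=[C:8]1C`

`C/[N:6]=[N+:9](\C)[N-:7]C(=O)C(F)(F)F.CS[C:8]#[CH:4]>>CS[C:8]1=[CH:4][N:7](C(=O)C(F)(F)F)[N:9](C)[N:6]1C`

Each of the two reactions drawn here, read from left to right, is a 1,3-dipolar cycloaddition of an azimine to an alkyne.

One group separates the two drawings: the methyl member has a methyl group on C8 of the alkyne, and the methylthio member has a methylthio group there, tied to C8 through its sulfur. In both alkynes, C8 is the inner carbon of the triple bond and C4 is the end carbon, which carries a hydrogen. The other partner is the same molecule in both reactions, a chain of three nitrogens: N6, N9 and N7. N6 carries a methyl group and is drawn with a double bond to N9. N9 carries a methyl group and the formal positive charge. N7 carries the formal negative charge and a trifluoroacetyl group. Two bonds form in each reaction: N6-C8 and N7-C4. No drawn bond breaks outright, and no atom leaves. N6-N9 drops to a single bond, and C8-C4 goes from a triple bond to a double bond. The changed group sits directly on C8, an atom that gains a bond, and it stays there in the product. Each product is a neutral five-membered ring made up of N6, N9, N7, C4 and C8, with the double bond between the two carbons. C4 keeps its hydrogen, the trifluoroacetyl group stays on N7, and the methyl groups stay on N6 and N9.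

No lower barrier is named where the two lie within 1.0 kcal/mol; every barrier below is an electronic energy in the gas phase; the zero of both barriers is the separated molecules; the energies at both levels rest on the geometries optimised at B3LYP-D3(BJ)/def2-SVP.

At B3LYP-D3(BJ)/def2-SVP, the methyl member has a barrier of 8.3 kcal/mol and the methylthio member one of 6.2 kcal/mol, a gap of 2.1 kcal/mol with the methylthio member as the lower.

The methyl member's barrier stands at 14.6 kcal/mol and the methylthio member's at 13.4 kcal/mol at ωB97M-V/def2-TZVP; the methylthio member's is the lower by 1.2 kcal/mol.

Set against B3LYP-D3(BJ)/def2-SVP, ωB97M-V/def2-TZVP moves the methyl member's barrier by +6.3 kcal/mol and the methylthio member's by +7.2 kcal/mol; the gap between the two, counted as the methylthio member's barrier less the methyl member's, changes from -2.1 kcal/mol to -1.2 kcal/mol, by 0.9 kcal/mol.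

Across 354 counted pairs of 297 reactions in this class, a barrier's move has a median size of 6.0 kcal/mol, a gap's move one of 0.5 kcal/mol, and eight of ten gaps move by no more than 1.6 kcal/mol; of the 213 pairs whose gap is called at B3LYP-D3(BJ)/def2-SVP, the order at ωB97M-V/def2-TZVP is the same in 187, the reverse in 1 and too close to call in 25; this pair is one of those counted.

If a further pair of this class is in question, the gap at B3LYP-D3(BJ)/def2-SVP carries over to ωB97M-V/def2-TZVP as it is, within 1.6 kcal/mol in eight cases of ten; against a gap's 0.5 kcal/mol, a barrier's own median move is 6.0 kcal/mol: twice as much or more; these numbers leave aside how near either level comes to the truth.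

With 0.9 kcal/mol, the move of this pair's gap lies within the allowance of 1.6 kcal/mol; the methylthio member has the lower barrier at B3LYP-D3(BJ)/def2-SVP and at ωB97M-V/def2-TZVP alike: the order holds.

How often such an estimate holds was counted on some computed cases of the class; for further cases it may hold less often.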